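Start with the drawing: `CC(C)/C=[C:7](/[NH+:3]1CCC1)[O-:4].[OH2:1]>>CC(C)/C=[C:7](/[N:3]1CCC1)[OH:4].[OH2:1]`. The left-hand molecule carries a four-membered ring with one nitrogen in it, and beside it stands a single water molecule. The ring nitrogen is N3. It bears H3 and a formal plus charge. Next to it sits C7, which bears O4 with a formal minus charge and has a double bond to a carbon carrying an isopropyl group. On the right, both formal charges are gone: N3 has lost its hydrogen and O4 has gained one.

As drawn, from left to right, this step is a proton transfer step of an addition of a nitrogen nucleophile to a heterocumulene (the proton moves in the zwitterion over one relay molecule). Partner A is `CC(C)/C=[C:7](\[O-:4])[NH+:3]1CCC1`, which bears N3, O4, C7 and H3, and partner B is `[OH2:1]`, which bears O1 and H1.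

Now the bookkeeping. H3-O1 and O4-H1 form, while H3-N3 and O1-H1 break. The water oxygen O1 therefore ends up holding the former H3 in place of H1. That leaves several things open. Does one of the two hydrogens move ahead of the other? Where between the two ends of the path does the saddle point lie? Which partner gives up electrons? And what does this relay cost?

Take the geometry at the top of the path. The saddle point shows H3-O1 at 1.44 Å and O4-H1 at 1.08 Å and H3-N3 at 1.13 Å and O1-H1 at 1.39 Å at the transition state. For comparison, the starting structure has H3-N3 measuring 1.04 Å at the reactant end of the path and O1-H1 measuring 1.00 Å. Lengths alone give no common scale for four different bonds, so bond orders come in here: charges are IAO charges and bond orders are Wiberg bond orders in the IAO basis.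

How far has each bond come? On the H1 side, O1-H1 stands at 64% of its change in bond order at the transition state, and O4-H1 stands at 67% of its change in bond order. On the H3 side, H3-N3 stands at 27% of its change in bond order, and H3-O1 stands at 29% of its change in bond order. As for the sequence, along the path O1-H1 changes before H3-N3, and along the path O4-H1 changes before H3-O1. Along the path H3-O1 and H3-N3 change together. Along the path the bonds change in one stage. On average the four forming and breaking bonds stand at 47% of their change in bond order at the transition state, and this is a central transition state.

Next, the electrons. In the calculation, partner A has given up 0.22 e of charge at the transition state, and partner B has taken up 0.22 e of charge at the transition state. Partner A's oxygen shows -0.67 e on O4 at the reactant end of the path and -0.56 e on O4 at the transition state. The oxygen of partner B shows -0.77 e on O1 at the reactant end of the path and -0.88 e on O1 at the transition state.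

Now the energies. Unless the sentence names something else, read every energy as electronic energy with zero-point energy at B3LYP-D3(BJ)/ma-def2-SVP (with p functions on hydrogen) in a conductor-like polarizable continuum model of water and every barrier as measured from the separated molecules; the geometries were optimised in that medium too. How high is the climb? The calculation gives a barrier of 0.9 kcal/mol in electronic energy with zero-point energy above the separated molecules at B3LYP-D3(BJ)/ma-def2-SVP (with p functions on hydrogen) in a conductor-like polarizable continuum model of water. The same saddle point also stands at a barrier of 4.5 kcal/mol in electronic energy with zero-point energy above the complex of the two partners at B3LYP-D3(BJ)/ma-def2-SVP (with p functions on hydrogen) in a conductor-like polarizable continuum model of water. One caution: in a basis of this size each partner borrows the other's basis functions once the two are close, which lowers the complex and the transition state by a few kcal/mol against the separated molecules (basis-set superposition).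

What does it take to bend each partner into its shape at the saddle point? Here the electronic distortion energy of partner A at B3LYP-D3(BJ)/ma-def2-SVP (with p functions on hydrogen) in a conductor-like polarizable continuum model of water, 10.6 kcal/mol, is smaller than that of partner B, 48.3 kcal/mol. Against that cost stands an electronic interaction energy of -57.5 kcal/mol between the two distorted partners at the transition state at B3LYP-D3(BJ)/ma-def2-SVP (with p functions on hydrogen) in a conductor-like polarizable continuum model of water.

Where does the step end, once the proton has reached the water and the new hydroxyl group stands on C7? The step closes with a reaction energy of -3.7 kcal/mol in electronic energy with zero-point energy between the separate, relaxed molecules of the two sides at B3LYP-D3(BJ)/ma-def2-SVP (with p functions on hydrogen) in a conductor-like polarizable continuum model of water.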